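Let us put the reaction on the board and read the reacting atoms as drawn: `[CH:6]#[N+:2][CH2-:1].COc1cccc([C:3]#[CH:4])c1>>COc1cccc([C:3]2=[CH:4][CH2:1][N:2]=[CH:6]2)c1`. On the left-hand partner, C6 is a terminal carbon with one hydrogen, bonded to N2, and N2 carries the formal positive charge. C1 is a methylene end with the formal negative charge. On the alkyne, C4 carries the terminal hydrogen and C3 carries the aryl ring, whose methoxy group stands meta to the triple bond. Two bonds form, C6-C3 and C1-C4. The product has a five-membered ring.

As drawn, from left to right, this step is a 1,3-dipolar cycloaddition of a nitrile ylide to an alkyne.

Before any number, we retell what a blind forecaster made of these structures. The forecaster reasoned that the dipole was high in energy and rich in electrons. The aryl group should activate the alkyne moderately. The forecaster expected a small frontier orbital gap and a low barrier. The step should also run strongly downhill, with two pi bonds traded for two strong sigma bonds. The forecaster argued that losing the charge separation of the dipole would be worth a great deal.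

Now we need an energy, and we fix our convention: the level is ωB97M-V/def2-TZVP//B3LYP-D3(BJ)/def2-SVP in the gas phase and the energies are given in electronic energy, unless something else is named; a barrier is counted from the separated molecules. For the saddle point, the calculation has a barrier in electronic energy above the separated molecules at ωB97M-V/def2-TZVP//B3LYP-D3(BJ)/def2-SVP in the gas phase that comes to 9.4 kcal/mol. The blind forecast of 7.0 kcal/mol for the barrier in electronic energy above the separated molecules at ωB97M-V/def2-TZVP//B3LYP-D3(BJ)/def2-SVP in the gas phase came out 2.4 kcal/mol too low.

Let us walk through the kinds of energy from there. The next line on the board is a barrier in electronic energy with zero-point energy above the separated molecules at ωB97M-V/def2-TZVP//B3LYP-D3(BJ)/def2-SVP in the gas phase that comes to 10.2 kcal/mol. Beneath it we write a barrier in enthalpy above the separated molecules at ωB97M-V/def2-TZVP//B3LYP-D3(BJ)/def2-SVP in the gas phase that comes to 9.9 kcal/mol. The free energy enters as a barrier in free energy (harmonic, 1 atm) above the separated molecules at ωB97M-V/def2-TZVP//B3LYP-D3(BJ)/def2-SVP in the gas phase that comes to 20.8 kcal/mol. With the low modes treated separately, we have a barrier in free energy (low modes after Grimme, 1 atm) above the separated molecules at ωB97M-V/def2-TZVP//B3LYP-D3(BJ)/def2-SVP in the gas phase that comes to 22.0 kcal/mol.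

The standard state says at which pressure or concentration each species is counted, and a free energy of dissolved molecules is normally referred to a fixed concentration. On that footing, the harmonic treatment comes out as a barrier in free energy (harmonic, 1 M) above the separated molecules at ωB97M-V/def2-TZVP//B3LYP-D3(BJ)/def2-SVP in the gas phase that comes to 18.9 kcal/mol. The low-mode treatment brings us to a barrier in free energy (low modes after Grimme, 1 M) above the separated molecules at ωB97M-V/def2-TZVP//B3LYP-D3(BJ)/def2-SVP in the gas phase that comes to 20.1 kcal/mol.

Where does the count start? The two partners also form a complex, and from that zero the calculation has a barrier in electronic energy above the complex of the two partners at ωB97M-V/def2-TZVP//B3LYP-D3(BJ)/def2-SVP in the gas phase that comes to 14.6 kcal/mol. Now we look at the geometry level on its own. Counted from the complex of the two partners the barrier in electronic energy at B3LYP-D3(BJ)/def2-SVP in the gas phase is 6.6 kcal/mol higher than counted from the separated molecules. The depth of the complex is no sharp number here: in a double-zeta basis close partners borrow each other's basis functions, and that lowers both the complex and the transition state by a few kcal/mol against the separated molecules.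

Let us turn to where the step leads. The path ends with a reaction energy in electronic energy between the minima at the two ends of the path at ωB97M-V/def2-TZVP//B3LYP-D3(BJ)/def2-SVP in the gas phase that comes to -89.8 kcal/mol. The geometry level has a reaction energy in electronic energy between the minima at the two ends of the path at B3LYP-D3(BJ)/def2-SVP in the gas phase that comes to -85.3 kcal/mol. The two sides stand at a reaction energy in electronic energy between the separate, relaxed molecules of the two sides at ωB97M-V/def2-TZVP//B3LYP-D3(BJ)/def2-SVP in the gas phase that comes to -94.8 kcal/mol. The blind forecast of -68.0 kcal/mol for the reaction energy in electronic energy between the separate, relaxed molecules of the two sides at ωB97M-V/def2-TZVP//B3LYP-D3(BJ)/def2-SVP in the gas phase came out 26.8 kcal/mol too high.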